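`C[N-:4][N+:5]#[C:2]c1ccccc1F.c1csc([CH:6]=[O:3])c1`

Five atoms make up the ring in which the bonds change: C2, N5 and N4 of the one partner, O3 and C6 of the aldehyde `O=Cc1cccs1`. The reaction with a 2-fluorophenyl group on C2 is drawn as `C[N-:4][N+:5]#[C:2]c1ccccc1F.c1csc([CH:6]=[O:3])c1>>C[N:4]1[N:5]=[C:2](c2ccccc2F)[O:3][C@H:6]1c1cccs1`. C2-O3 and N4-C6 are the two new bonds, and they close a five-membered ring. O3-C6 drops to a single bond, and C2-N5, drawn triple in the reactant, is drawn double in the product. The partner in the second member is `C[N-:4][N+:5]#[C:2]COC`: a methoxymethyl group stands on C2 in place of the 2-fluorophenyl group, while the aldehyde and the methyl group on N4 stay unchanged. The varied group thus sits on an atom that gains a bond, and N5 lies between that atom and N4. What does this exchange do to the barrier? What happens at the transition state to the bond on C2, and to the bond at the other end of the chain?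

Unless something else is named, an energy here is an electronic energy at ωB97M-V/def2-TZVP on geometries from B3LYP-D3(BJ)/def2-SVP in the gas phase and a barrier is counted from the separated molecules. For this pair of reactions, from the methoxymethyl member to the 2-fluorophenyl member the barrier in electronic energy above the separated molecules at ωB97M-V/def2-TZVP//B3LYP-D3(BJ)/def2-SVP in the gas phase goes down by 1.7 kcal/mol, from 5.3 kcal/mol to 3.6 kcal/mol.

The transition states come next, and the bond on the substituted carbon comes up for inspection. The bond orders are of Wiberg's kind, in the IAO basis, at B3LYP-D3(BJ)/def2-SVP. How long is C2-O3 at the saddle point, and how far has its bond order moved? The same two questions then go to N4-C6. The two members are about the same in the C2-O3 distance, the N4-C6 distance, the share of its change in bond order that C2-O3 has made and the share of its change in bond order that N4-C6 has made, all at the transition state. As for the place of the saddle point on the path, the transition state is early in both members.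

The step then ends in the rings. The 2-fluorophenyl member reaches `CN1N=C(c2ccccc2F)O[C@H]1c1cccs1`, with a reaction energy for the 2-fluorophenyl member of -56.2 kcal/mol in electronic energy between the separate, relaxed molecules of the two sides at ωB97M-V/def2-TZVP//B3LYP-D3(BJ)/def2-SVP in the gas phase. The methoxymethyl member reaches `COCC1=NN(C)[C@H](c2cccs2)O1`, with a reaction energy for the methoxymethyl member of -55.2 kcal/mol in electronic energy between the separate, relaxed molecules of the two sides at ωB97M-V/def2-TZVP//B3LYP-D3(BJ)/def2-SVP in the gas phase. The barriers can also be read from the method that gave the geometries, where the barrier in electronic energy above the separated molecules at B3LYP-D3(BJ)/def2-SVP in the gas phase for the methoxymethyl member, 2.2 kcal/mol, is higher than that for the 2-fluorophenyl member, 0.4 kcal/mol.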